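The question: what number is "the barrier" of the step below, given that one saddle point can be quoted in several ways?

In the reaction `FC(F)(F)[C:9]([CH:6]=[CH2:4])=[CH2:8].CO/[CH:7]=[CH:3]/C=O>>CO[C@@H:7]1[CH2:4][CH:6]=[C:9](C(F)(F)F)[CH2:8][C@H:3]1C=O`, C9 carries the trifluoromethyl group and is bonded to the methylene end C8 and to C6, and C6 is joined by a double bond to the methylene end C4. In the second molecule, C7 carries a methoxy group, C3 carries a formyl group, and these two carbons share a double bond. As drawn, from left to right, this step is a Diels-Alder reaction. C4-C7 and C8-C3 form, and a ring of six atoms closes. C6-C9 rises to a double bond. C4-C6, C9-C8 and C7-C3 each drop to a single bond. The saddle point of this step has the endo shape, with formyl as the reference group, and it is s-cis at the carbonyl group on C3.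

How high does this saddle point lie, and how far does that height move with the kind of energy and with the level? Unless something else is named, an energy here is an electronic energy at ωB97M-V/def2-TZVP on geometries from B3LYP-D3(BJ)/def2-SVP in the gas phase and a barrier is counted from the separated molecules. The calculation gives this step a barrier that comes to 21.2 kcal/mol above the separated molecules, in electronic energy at ωB97M-V/def2-TZVP//B3LYP-D3(BJ)/def2-SVP in the gas phase.

Zero-point energy is the vibrational energy that a molecule retains even in its lowest vibrational state. With this term the step has a barrier that comes to 22.3 kcal/mol above the separated molecules, in electronic energy with zero-point energy at ωB97M-V/def2-TZVP//B3LYP-D3(BJ)/def2-SVP in the gas phase. Where does enthalpy place the saddle point? The answer is a barrier that comes to 21.7 kcal/mol above the separated molecules, in enthalpy at ωB97M-V/def2-TZVP//B3LYP-D3(BJ)/def2-SVP in the gas phase. The barrier, counted from the separated molecules, moves by 0.5 kcal/mol when enthalpy takes the place of electronic energy at B3LYP-D3(BJ)/def2-SVP in the gas phase: the two values count as about the same.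

Free energy comes next, and the step shows a barrier that comes to 35.4 kcal/mol above the separated molecules, in free energy (harmonic, 1 atm) at ωB97M-V/def2-TZVP//B3LYP-D3(BJ)/def2-SVP in the gas phase. The barrier, counted from the separated molecules, rises by 14.2 kcal/mol when free energy (harmonic, 1 atm) takes the place of electronic energy at B3LYP-D3(BJ)/def2-SVP in the gas phase. A change in the treatment of the low modes brings a barrier that comes to 36.2 kcal/mol above the separated molecules, in free energy (low modes after Grimme, 1 atm) at ωB97M-V/def2-TZVP//B3LYP-D3(BJ)/def2-SVP in the gas phase. What remains is the standard state. The harmonic treatment then has a barrier that comes to 33.5 kcal/mol above the separated molecules, in free energy (harmonic, 1 M) at ωB97M-V/def2-TZVP//B3LYP-D3(BJ)/def2-SVP in the gas phase. The treatment of the low modes after Grimme then has a barrier that comes to 34.3 kcal/mol above the separated molecules, in free energy (low modes after Grimme, 1 M) at ωB97M-V/def2-TZVP//B3LYP-D3(BJ)/def2-SVP in the gas phase.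

What happens when the geometries stay and the method changes? One set of structures, the saddle point and the minima on both sides as optimised at B3LYP-D3(BJ)/def2-SVP, gives a barrier in electronic energy above the separated molecules in the gas phase of 14.1 kcal/mol at B3LYP-D3(BJ)/def2-SVP, 20.6 kcal/mol at M06-2X/def2-TZVP, 21.4 kcal/mol at ωB97X-D/6-311+G(d,p), 18.3 kcal/mol at ωB97X-D/def2-SVP and 21.2 kcal/mol at ωB97M-V/def2-TZVP. Three of these values can now be set against the value from the level of the geometries. Taking them in turn, going from B3LYP-D3(BJ)/def2-SVP to M06-2X/def2-TZVP//B3LYP-D3(BJ)/def2-SVP, in electronic energy in the gas phase, raises the barrier, counted from the separated molecules, by 6.5 kcal/mol. Likewise, going from B3LYP-D3(BJ)/def2-SVP to ωB97X-D/6-311+G(d,p)//B3LYP-D3(BJ)/def2-SVP, in electronic energy in the gas phase, raises the barrier, counted from the separated molecules, by 7.3 kcal/mol. Finally, going from B3LYP-D3(BJ)/def2-SVP to ωB97X-D/def2-SVP//B3LYP-D3(BJ)/def2-SVP, in electronic energy in the gas phase, raises the barrier, counted from the separated molecules, by 4.2 kcal/mol.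

Where does the step lead? The calculation finds a reaction energy of -36.7 kcal/mol between the minima at the two ends of the path, in electronic energy at B3LYP-D3(BJ)/def2-SVP in the gas phase. The step shows a reaction energy of -40.5 kcal/mol between the minima at the two ends of the path, in electronic energy at ωB97M-V/def2-TZVP//B3LYP-D3(BJ)/def2-SVP in the gas phase.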